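The bonds to be made and broken stand in `C[CH2:5][CH:9]=O.O=C[CH2:2]O>>O=C[CH:2](O)[CH:9]=O.C[CH3:5]`: H2-C5 forms, C9-C2 forms, C2-H2 breaks and C9-C5 breaks. The class of this step gathers steps that start from two molecules, drawn from a public data set and recomputed at one level, in each of which, as here, a carbon-carbon bond forms, a carbon-hydrogen bond forms, a carbon-carbon bond breaks and a carbon-hydrogen bond breaks. Of a structure only the changing bonds, and which of them have an atom in common, decide on membership; 10 non-hydrogen atoms is the largest member's size. One partner, `C[CH2:5][CH:9]=O`, is propanal: C5 is its methylene carbon, bearing a methyl group and two hydrogens, and C9 is its aldehyde carbon, bearing a doubly bonded oxygen and one hydrogen and joined to C5 through the C9-C5 bond. The other partner, `O=C[CH2:2]O`, is glycolaldehyde, also an aldehyde: C2 is the carbon next to the aldehyde group, and it bears a hydroxyl group, H2 and one further hydrogen. At the saddle point the reacting atoms C2, H2, C5 and C9 form a ring of four atoms, in which H2 stands between C2 and C5 and C9 stands between C5 and C2. The new C9-C2 bond gives `O=C[CH:2](O)[CH:9]=O`, in which C2 bears the hydroxyl group, two aldehyde groups, one of them with C9 as its carbon, and one hydrogen. The new H2-C5 bond gives `C[CH3:5]`, ethane, in which C5 bears the methyl group and three hydrogens, the former H2 among them. Measured from the separated molecules, the two barriers share one level, B3LYP-D3(BJ)/def2-SVP in the gas phase, which also gave geometries and harmonic frequencies; in this class two molecules meet at the saddle point. At absolute zero the vibrations still hold energy, the zero-point energy; its change up to the saddle point corrects the electronic barrier. The electronic barrier of this step, 71.7 kcal/mol, becomes 70.4 kcal/mol with zero-point energy: the correction amounts to -1.3 kcal/mol. Four in five of 85 counted steps of the class show a correction from -2.5 kcal/mol to -0.6 kcal/mol, median -1.5 kcal/mol; this step's correction lies inside that range. On a further step of the class take 1.5 kcal/mol off the electronic barrier and keep a margin of 1.0 kcal/mol: that held in at least four of five counted steps. The rule's answer for this step is 70.2 kcal/mol, the calculated barrier 70.4 kcal/mol; they part by 0.2 kcal/mol: inside the margin. With the geometries unchanged, a better level, ωB97M-V/def2-TZVP, gives this step an electronic barrier of 80.0 kcal/mol.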